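`Fc1ccc([C:2]#[N+:4][O-:8])cc1.C[C:3](C=O)=[CH2:7]`

Let us begin with the ring. Five atoms do the work in this reaction: C2, N4 and O8 from one molecule, C3 and C7 from the other. The three-atom piece belongs to `Fc1ccc([C:2]#[N+:4][O-:8])cc1`, where C2 carries the fluorophenyl ring, N4 bears the formal positive charge and O8 the formal negative one. The two-atom piece is the carbon-carbon double bond of `C[C:3](C=O)=[CH2:7]`: C7 is the methylene end, and C3 carries both the methyl group and the aldehyde group. Put the two ends of each piece against one another and you have the ring of five reacting atoms at the transition state, with the aldehyde's carbonyl group s-cis to the reacting double bond.

What has to happen for you to arrive at `C[C@@:3]1(C=O)[O:8][N:4]=[C:2](c2ccc(F)cc2)[CH2:7]1`? Two bonds form. C2-C7 forms between the carbon next to the aryl ring and the methylene end. O8-C3 forms between the oxygen and the substituted carbon. Inside the partners, C7-C3 drops to a single bond, and the triple bond drawn between C2 and N4 becomes the double bond of the product ring. C3 ends as a stereocentre holding the methyl group, the aldehyde group, O8 and C7.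

That leaves you with questions which the drawing alone does not answer. Where on the path does the transition state lie? How high is it? Do the two new bonds close together, or one after the other?

Two conventions are needed before we walk along the path. For the energies, unless something else is named, an energy here is an electronic energy at B3LYP-D3(BJ)/def2-SVP in the gas phase, and a barrier is counted from the complex of the two partners. For the bonds, bond orders are Wiberg bond orders in the IAO basis.

Now start from the reactant end and go to the top of the profile. What do you look at there? Look at the two gaps that must close, carbon to carbon and oxygen to carbon, and at the bond order across each. In the calculation, at 29% of the stretch of the path in which the bonds change the electronic energy at B3LYP-D3(BJ)/def2-SVP in the gas phase is 14.3 kcal/mol above the complex of the two partners, with C2-C7 at 2.19 Å (bond order 0.31), O8-C3 at 2.46 Å (0.15). This point is the saddle point itself, and the path's own height there is a barrier of 14.3 kcal/mol in electronic energy above the complex of the two partners at B3LYP-D3(BJ)/def2-SVP in the gas phase. A second energy on the same geometry yields a barrier of 17.3 kcal/mol in electronic energy above the complex of the two partners at ωB97M-V/def2-TZVP//B3LYP-D3(BJ)/def2-SVP in the gas phase.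

Next, move across to the product end of the stretch. Keep your eyes on the same two distances, and ask yourself what each of them looks like once the ring is all but closed. The computed path shows that at 99% of the stretch of the path in which the bonds change the electronic energy at B3LYP-D3(BJ)/def2-SVP in the gas phase is 28.4 kcal/mol below the complex of the two partners, with C2-C7 at 1.53 Å (bond order 0.98), O8-C3 at 1.59 Å (0.81).

One question is still open. Which of the two new bonds goes first? Followed from one end to the other, along the path C2-C7 changes before O8-C3.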